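`CCOC(=O)[C:9]#[N+:3][O-:4].Fc1cc(F)cc([C:7]#[N:5])c1`

Five atoms make up the ring in which the bonds change: C9, N3 and O4 from one molecule, C7 and N5 from the other. The reaction as drawn is `CCOC(=O)[C:9]#[N+:3][O-:4].Fc1cc(F)cc([C:7]#[N:5])c1>>CCOC(=O)[c:9]1[n:3][o:4][c:7](-c2cc(F)cc(F)c2)[n:5]1`. As drawn, from left to right, this step is a 1,3-dipolar cycloaddition of a nitrile oxide to a cyano group. C9 carries the ester group, and C7 carries the benzene ring with its two fluorine atoms. Two new bonds close the ring, C9-N5 and O4-C7. In the product, O4 is still bonded to N3, and N5 to C7. What does it cost to reach the saddle point of this step, and from which starting point is that cost counted? How does the figure move with the level of theory and with a surrounding solvent? And where does the step end?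

Take the height of the saddle point. A convention comes in here: what follows is electronic energy at ωB97M-V/def2-TZVP on geometries from B3LYP-D3(BJ)/def2-SVP in the gas phase, with each barrier counted from the separated molecules, wherever nothing else is named. The calculation gives this step a barrier of 14.1 kcal/mol above the separated molecules, in electronic energy at ωB97M-V/def2-TZVP//B3LYP-D3(BJ)/def2-SVP in the gas phase.

From where else can the count start? The two molecules can settle into a complex, and that minimum is a starting point of its own. The same saddle point then carries a barrier of 19.6 kcal/mol above the complex of the two partners, in electronic energy at ωB97M-V/def2-TZVP//B3LYP-D3(BJ)/def2-SVP in the gas phase. How far apart do the two zeros lie on the level of the geometries? Counted from the complex of the two partners the barrier in electronic energy at B3LYP-D3(BJ)/def2-SVP in the gas phase is 7.3 kcal/mol higher than counted from the separated molecules. The depth of the complex is no sharp number here: in a double-zeta basis close partners borrow each other's basis functions, and that lowers both the complex and the transition state by a few kcal/mol against the separated molecules.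

What do other levels make of the same geometries? Side by side, the barrier in electronic energy above the separated molecules in the gas phase, always with the saddle point and the minima on both sides as optimised at B3LYP-D3(BJ)/def2-SVP, comes to 10.2 kcal/mol at B3LYP-D3(BJ)/def2-SVP, 14.0 kcal/mol at B3LYP/6-31G(d), 13.5 kcal/mol at M06-2X/6-31G(d), 10.5 kcal/mol at PBE0-D3(BJ)/def2-SVP and 14.1 kcal/mol at ωB97M-V/def2-TZVP. Each of these can be set against the level of the geometries. For the first comparison, going from B3LYP-D3(BJ)/def2-SVP to B3LYP/6-31G(d)//B3LYP-D3(BJ)/def2-SVP, in electronic energy in the gas phase, raises the barrier, counted from the separated molecules, by 3.8 kcal/mol. In the second, going from B3LYP-D3(BJ)/def2-SVP to M06-2X/6-31G(d)//B3LYP-D3(BJ)/def2-SVP, in electronic energy in the gas phase, raises the barrier, counted from the separated molecules, by 3.3 kcal/mol. The last comparison uses the same reference: going from B3LYP-D3(BJ)/def2-SVP to PBE0-D3(BJ)/def2-SVP//B3LYP-D3(BJ)/def2-SVP, in electronic energy in the gas phase, moves the barrier, counted from the separated molecules, by 0.3 kcal/mol: the two values count as about the same.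

How does a continuum solvent enter the count? The first solvent comes with two models. At B3LYP-D3(BJ)/def2-SVP, in electronic energy, a conductor-like polarizable continuum model of acetonitrile in place of the gas phase raises the barrier, counted from the separated molecules, by 2.9 kcal/mol. At B3LYP-D3(BJ)/def2-SVP, in electronic energy, the SMD (solvation model based on density) continuum model of acetonitrile in place of the gas phase raises the barrier, counted from the separated molecules, by 2.7 kcal/mol. The second solvent is treated the same way. At B3LYP-D3(BJ)/def2-SVP, in electronic energy, a conductor-like polarizable continuum model of toluene in place of the gas phase raises the barrier, counted from the separated molecules, by 1.6 kcal/mol. At B3LYP-D3(BJ)/def2-SVP, in electronic energy, the SMD (solvation model based on density) continuum model of toluene in place of the gas phase raises the barrier, counted from the separated molecules, by 1.7 kcal/mol.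

Where does the step lead, once the ring has closed? The step has a reaction energy of -55.6 kcal/mol between the minima at the two ends of the path, in electronic energy at ωB97M-V/def2-TZVP//B3LYP-D3(BJ)/def2-SVP in the gas phase. The path shows a reaction energy of -48.9 kcal/mol between the minima at the two ends of the path, in electronic energy at B3LYP-D3(BJ)/def2-SVP in the gas phase.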